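Which transition state has the lower barrier when `CC=C=O` and `CC(C)(C)C=O` combine, the one leading to the trans lactone or the one leading to the cis lactone?

Start with the structures as drawn. In `C[CH:4]=[C:7]=O`, C4 carries a methyl group and one hydrogen, and it is doubly bonded to C7, which also has a double bond to an oxygen. In `CC(C)(C)[CH:2]=[O:1]`, C2 carries a tert-butyl group and one hydrogen, and it is doubly bonded to O1. Both paths join the same atoms: C4-C2 forms, C7-O1 forms, C4-C7 drops to a single bond and C2-O1 drops to a single bond. Each product holds a four-membered lactone ring. In each product C2 bears the tert-butyl group and C4 the methyl group, and the names trans and cis refer to these two groups. The fork therefore lies in the name of the product: the trans lactone path is `C[CH:4]=[C:7]=O.CC(C)(C)[CH:2]=[O:1]>>CC(C)(C)[C@@H:2]1[C@@H:4](C)[C:7](=O)[O:1]1`, and the cis lactone path is `C[CH:4]=[C:7]=O.CC(C)(C)[CH:2]=[O:1]>>CC(C)(C)[C@H:2]1[C@@H:4](C)[C:7](=O)[O:1]1`.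

From the structures alone, one would expect C7 to take up O1 first. The forecaster reasoned that C4-C2 would still be long at the transition state. The forecaster reasoned that the tert-butyl group and the methyl group would then meet too weakly to tell against the cis ring. The forecaster reasoned that the best approach would hold the methyl group anti to the incoming carbonyl, and that ring closure would turn this arrangement into the cis ring. The forecaster argued that the trans lactone path would place the tert-butyl group on the same side as the methyl group during the oxygen-led stage, and that this would cost some energy. The forecaster expected that the cis lactone path would have the lower barrier, and that the distant carbon-carbon contact would keep the gap between the paths from growing.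

Energies are given in electronic energy at ωB97M-V/def2-TZVP//B3LYP-D3(BJ)/def2-SVP in the gas phase, unless something else is named, and a barrier is counted from the separated molecules. As to the order of the two barriers, the blind forecast that the cis lactone path would have the lower barrier does not hold: the barrier in electronic energy above the separated molecules at ωB97M-V/def2-TZVP//B3LYP-D3(BJ)/def2-SVP in the gas phase on the trans lactone path, 22.3 kcal/mol, is lower than that on the cis lactone path, 24.3 kcal/mol. The blind forecast of 1.5 kcal/mol for the gap by which the cis lactone path would lie below the other, both barriers taken in electronic energy above the separated molecules at ωB97M-V/def2-TZVP//B3LYP-D3(BJ)/def2-SVP in the gas phase, came out 3.5 kcal/mol too large.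

For what comes now, by bond order is meant the Wiberg bond order in the IAO basis, by charge the IAO charge, at B3LYP-D3(BJ)/def2-SVP. The optimised saddle points supply the geometry. One saddle point has 2.41 Å for C4-C2 and 1.69 Å for C7-O1 at the transition state of the trans lactone path, and the transition state of the trans lactone path is central. The other has 2.29 Å for C4-C2 and 1.82 Å for C7-O1 at the transition state of the cis lactone path, and the transition state of the cis lactone path is early.

Set side by side, the barrier in electronic energy above the separated molecules at ωB97M-V/def2-TZVP//B3LYP-D3(BJ)/def2-SVP in the gas phase of the trans lactone path lies 2.0 kcal/mol below that of the cis lactone path. Of the two, the trans lactone path is favoured over the cis lactone path, of the paths computed.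

What sets the two transition states apart? Begin with the atoms of the cumulated chain: the two paths are about the same in the charge on C4 and the charge on C7, all at the transition state. Of the atoms from `CC(C)(C)[CH:2]=[O:1]`, the carbon comes next: the charge on C2 at the transition state of the trans lactone path, 0.22 e, is more negative than that at the transition state of the cis lactone path, 0.25 e. Its partner in the drawn double bond comes after it: the charge on O1 at the transition state of the trans lactone path, -0.35 e, is more positive than that at the transition state of the cis lactone path, -0.43 e.

The two lactones also stand apart on the product side: the reaction energy in electronic energy between the separate, relaxed molecules of the two sides at ωB97M-V/def2-TZVP//B3LYP-D3(BJ)/def2-SVP in the gas phase on the cis lactone path, -31.3 kcal/mol, is higher than that on the trans lactone path, -35.0 kcal/mol. The same two transition states carry barriers at the level of their geometries as well: the barrier in electronic energy above the separated molecules at B3LYP-D3(BJ)/def2-SVP in the gas phase on the trans lactone path, 18.3 kcal/mol, is lower than that on the cis lactone path, 21.2 kcal/mol.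

And the C7-O1 distance at the transition state: does it go with the barrier in this pair?

In this pair the lower barrier in electronic energy above the separated molecules at ωB97M-V/def2-TZVP//B3LYP-D3(BJ)/def2-SVP in the gas phase goes with the shorter C7-O1 distance at the transition state.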